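Student: Which bonds change in `COC(=O)[C@@:2]12[C@@H](C)[C@H](CO)[C@@H:6]([CH:7]=[CH:1]1)[O:5][C:8]2=O>>COC(=O)[C:2]1=[CH:1][CH:7]=[CH:6][C@@H](CO)[C@@H]1C.O=[C:8]=[O:5]`, and what leaves?

Tutor: Two bonds have to break, C2-C8 and C6-O5, and both hold the same bridge to the rest of the molecule. As drawn, from left to right, this step is a retro-Diels-Alder loss of carbon dioxide from the bicyclic adduct of a 2-pyrone and an alkene. The reactant, `COC(=O)[C@@:2]12[CH:1]=[CH:7][C@@H:6]([O:5][C:8]1=O)[C@@H](CO)[C@@H]2C`, is a bicyclic lactone with C2 and C6 as its bridgeheads, and three bridges of two atoms each join them. The first bridge is the lactone unit: C8 is bonded to C2, O5 is bonded to C6, and C8 also bears a carbonyl oxygen. The second bridge is the double bond between C1 and C7, with C1 attached to C2 and C7 attached to C6. The third bridge is made of two saturated carbons: the one next to C2 bears a methyl group, and the one next to C6 bears a hydroxymethyl group. Beyond its three ring bonds, C2 carries the methyl ester group, while C6 carries a hydrogen. The bridge of C8 and O5 leaves as carbon dioxide, `O=[C:8]=[O:5]`, in which O5-C8 rises to a double bond. What remains is the cyclohexadiene `COC(=O)[C:2]1=[CH:1][CH:7]=[CH:6][C@@H](CO)[C@@H]1C`, a six-membered carbon ring. In it, C2-C1 rises to a double bond, C7-C6 rises to a double bond, and C1-C7 drops to a single bond. The ester group on C2 now stands on the new diene.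

Geometries from B3LYP-D3(BJ)/def2-SVP; on them electronic energies in the gas phase, barriers from the reactant at its lowest located minimum. -0.6 kcal/mol: by so much this step's barrier moves from M06-2X/def2-TZVP, 36.8 kcal/mol, to ωB97M-V/def2-TZVP, 36.2 kcal/mol. The class's own record, 244 steps computed alike: a median move of -0.5 kcal/mol, eight of ten from -0.7 kcal/mol to -0.2 kcal/mol: this step lies inside that span. For a next step of this class computed alike, add the class's median to its barrier at M06-2X/def2-TZVP and allow 0.3 kcal/mol either way for the barrier at ωB97M-V/def2-TZVP: eight of ten or more of the counted steps lay inside. With nothing added this step's barriers at M06-2X/def2-TZVP and at ωB97M-V/def2-TZVP lie 0.6 kcal/mol apart; with the median added the sum reads 36.3 kcal/mol and misses by 0.1 kcal/mol: within the allowance. This step belongs to the 244 steps counted.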